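Two bonds have to be made in `[CH:9]#[N+:8][S-:7].CO[C:2]1=[CH:5]CCCC1=O>>CO[C@:2]12C(=O)CCC[C@H:5]1[S:7][N:8]=[CH:9]2`: C9-C2 and S7-C5. Neither molecule loses an atom, and no bond is drawn as breaking outright: C2-C5 drops to a single bond, and C9-N8 is drawn triple on the left and double on the right. The step drawn here, read from left to right, is a 1,3-dipolar cycloaddition of a nitrile sulfide to an alkene.

On the left, the three-atom chain C9, N8, S7 carries a formal plus charge on N8 and a formal minus charge on S7. Its two ends are the atoms that take up the new bonds. The partner is a six-membered ring with C2 and C5 as its double bond; C2 bears the methoxy group and stands next to the ketone carbon. The drawn product `CO[C@@:2]12[CH:9]=[N:8][S:7][C@@H:5]1CCCC2=O` has a new five-membered ring, made of C2, C9, N8, S7 and C5, fused to the old ring along C2-C5.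

The saddle point between these two sides and the minima on both sides were optimised at B3LYP-D3(BJ)/def2-SVP, and every other level in this account is a single point on those structures. Three questions stand open. How high is the barrier to reach that saddle point? How much energy comes free across the whole step? And how far do these two numbers differ from one level to the next?

The level is B3LYP-D3(BJ)/def2-SVP in the gas phase and the energies are given in electronic energy, unless something else is named; a barrier is counted from the separated molecules. The climb to the saddle point comes out as a 5.0 kcal/mol barrier in electronic energy above the separated molecules at B3LYP-D3(BJ)/def2-SVP in the gas phase. For the step from end to end, the calculation has a -36.5 kcal/mol reaction energy in electronic energy between the separate, relaxed molecules of the two sides at B3LYP-D3(BJ)/def2-SVP in the gas phase.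

Four single points remain, in two pairs, each pair one name with two basis sets. The pair that opens with M06-2X/6-31G(d) comes next. The same structures now carry a 9.7 kcal/mol barrier in electronic energy above the separated molecules at M06-2X/6-31G(d)//B3LYP-D3(BJ)/def2-SVP in the gas phase. Going from B3LYP-D3(BJ)/def2-SVP to M06-2X/6-31G(d)//B3LYP-D3(BJ)/def2-SVP, in electronic energy in the gas phase, raises the barrier, counted from the separated molecules, by 4.7 kcal/mol. The two sides of the step stand at a -42.0 kcal/mol reaction energy in electronic energy between the separate, relaxed molecules of the two sides at M06-2X/6-31G(d)//B3LYP-D3(BJ)/def2-SVP in the gas phase.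

With the second basis set of that pair, the saddle point carries an 11.5 kcal/mol barrier in electronic energy above the separated molecules at M06-2X/def2-TZVP//B3LYP-D3(BJ)/def2-SVP in the gas phase. Going from B3LYP-D3(BJ)/def2-SVP to M06-2X/def2-TZVP//B3LYP-D3(BJ)/def2-SVP, in electronic energy in the gas phase, raises the barrier, counted from the separated molecules, by 6.4 kcal/mol. The whole step comes to a -38.2 kcal/mol reaction energy in electronic energy between the separate, relaxed molecules of the two sides at M06-2X/def2-TZVP//B3LYP-D3(BJ)/def2-SVP in the gas phase.

The other pair opens with ωB97X-D/6-311+G(d,p). Its single point on the saddle point gives an 11.0 kcal/mol barrier in electronic energy above the separated molecules at ωB97X-D/6-311+G(d,p)//B3LYP-D3(BJ)/def2-SVP in the gas phase. Going from B3LYP-D3(BJ)/def2-SVP to ωB97X-D/6-311+G(d,p)//B3LYP-D3(BJ)/def2-SVP, in electronic energy in the gas phase, raises the barrier, counted from the separated molecules, by 6.0 kcal/mol. Across the step, the calculation has a -41.0 kcal/mol reaction energy in electronic energy between the separate, relaxed molecules of the two sides at ωB97X-D/6-311+G(d,p)//B3LYP-D3(BJ)/def2-SVP in the gas phase.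

That leaves the second basis set of this pair, which gives a 12.6 kcal/mol barrier in electronic energy above the separated molecules at ωB97X-D/def2-TZVP//B3LYP-D3(BJ)/def2-SVP in the gas phase. Going from B3LYP-D3(BJ)/def2-SVP to ωB97X-D/def2-TZVP//B3LYP-D3(BJ)/def2-SVP, in electronic energy in the gas phase, raises the barrier, counted from the separated molecules, by 7.6 kcal/mol. The two sides of the step stand at a -39.9 kcal/mol reaction energy in electronic energy between the separate, relaxed molecules of the two sides at ωB97X-D/def2-TZVP//B3LYP-D3(BJ)/def2-SVP in the gas phase.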